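`CO/[CH:5]=[CH:3]\[CH:4]=[CH2:7].O=[N+]([O-])[C:9]#[C:6]C(F)(F)F`

The question is what exchanging the group on C5 from chloro to methoxy does to the barrier and to the transition state of this ring closure.

Begin with the structures. The methoxy member is `CO/[CH:5]=[CH:3]\[CH:4]=[CH2:7].O=[N+]([O-])[C:9]#[C:6]C(F)(F)F>>CO[C@H:5]1[CH:3]=[CH:4][CH2:7][C:6](C(F)(F)F)=[C:9]1[N+](=O)[O-]`, and the chloro member is `Cl/[CH:5]=[CH:3]\[CH:4]=[CH2:7].O=[N+]([O-])[C:9]#[C:6]C(F)(F)F>>O=[N+]([O-])[C:9]1=[C:6](C(F)(F)F)[CH2:7][CH:4]=[CH:3][C@H:5]1Cl`. In both, the diene chain runs C5, C3, C4, C7, with C7 a methylene end. The triple bond C6-C9 carries the nitro group on C9 and the trifluoromethyl group on C6. The varied group stands directly on C5, an atom that gains a bond. Two bonds form, C7-C6 and C5-C9, and the drawn product has a ring of six atoms. The new bond from C5 ends at the carbon that bears the nitro group. In the ring, C4-C3 rises to a double bond, while C7-C4 and C3-C5 drop to single bonds and C6-C9 drops from a triple to a double bond.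

The forecaster reasoned that the alkyne would be strongly electron-deficient and that the diene's donor ability would govern the step. A methoxy group on C5 should be a powerful donor and should raise the diene's highest filled orbital. The forecaster mistakenly took the largest coefficient to fall on C5 and to meet the acceptor's largest coefficient on C9, whereas the methoxy and nitro groups put the larger coefficients on the far carbons, C7 in the diene and C6 in the alkyne. The forecaster thought chlorine a much weaker donor whose inductive withdrawal would partly cancel its donation. The forecaster expected the methoxy member to have the clearly lower barrier, by a margin it judged typical of a step from a weak halogen donor to a strong alkoxy donor.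

Unless something else is named, barriers are counted from the separated molecules and given in electronic energy, in the gas phase, at ωB97M-V/def2-TZVP//B3LYP-D3(BJ)/def2-SVP. On the direction of the effect, the blind forecast that the methoxy member would have the lower barrier holds: the barrier in electronic energy above the separated molecules at ωB97M-V/def2-TZVP//B3LYP-D3(BJ)/def2-SVP in the gas phase for the methoxy member, 7.1 kcal/mol, is lower than that for the chloro member, 15.4 kcal/mol. The blind forecast of 4.0 kcal/mol for the gap by which the methoxy member would lie below the other, both barriers taken in electronic energy above the separated molecules at ωB97M-V/def2-TZVP//B3LYP-D3(BJ)/def2-SVP in the gas phase, came out 4.3 kcal/mol too small. For the exchange at C5, the barrier in electronic energy above the separated molecules at ωB97M-V/def2-TZVP//B3LYP-D3(BJ)/def2-SVP in the gas phase of the chloro member lies 8.3 kcal/mol above that of the methoxy member.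

Now the two saddle points, one member beside the other. Bond orders are Wiberg bond orders in the IAO basis, at B3LYP-D3(BJ)/def2-SVP. For the position on the path, the transition state is early in both members.

The exchange was made on C5, and the bond that C5 gains is C5-C9. How far has that bond come? The share of its change in bond order that C5-C9 has made at the transition state of the methoxy member, 9%, is smaller than that at the transition state of the chloro member, 18%. The other forming bond is C7-C6, which joins the methylene end to the carbon that bears the trifluoromethyl group. The mean over both forming bonds belongs here as well. The two members are about the same in the mean share of their change in bond order that the two forming bonds have made and the share of its change in bond order that C7-C6 has made, all at the transition state. Within the methoxy member the two forming bonds can be set against each other: C7-C6 is further along than C5-C9 at the transition state of the methoxy member.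

How evenly do the two bonds change in each member? The synchronicity at the transition state of the methoxy member, 0.44, is smaller than that at the transition state of the chloro member, 0.74.

Where does the step end? Both members arrive at the ring drawn above, which keeps the nitro group on C9 and the trifluoromethyl group on C6. On the energy of that ring, the reaction energy in electronic energy between the separate, relaxed molecules of the two sides at ωB97M-V/def2-TZVP//B3LYP-D3(BJ)/def2-SVP in the gas phase for the methoxy member, -82.0 kcal/mol, is higher than that for the chloro member, -83.5 kcal/mol.

A second pair of barriers closes the comparison: the barrier in electronic energy above the separated molecules at B3LYP-D3(BJ)/def2-SVP in the gas phase for the chloro member, 8.8 kcal/mol, is higher than that for the methoxy member, -1.4 kcal/mol.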